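The bonds to be made and broken come from comparing the two sides of `N#Cc1ccc([C@H:5]2[CH2:3][C:4](C(F)(F)F)=[N:1]2)cc1>>N#Cc1ccc(/[CH:5]=[N:1]/[C:4](C(F)(F)F)=[CH2:3])cc1`. C3-C5 breaks, and no new pair of atoms is joined. C3-C4 rises to a double bond, N1-C5 rises to a double bond, and C4-N1 drops to a single bond. The reactant is a four-membered ring that opens to a chain. C4 carries the trifluoromethyl group, C3 is a methylene, and C5 bears a hydrogen and a phenyl ring with a cyano group at the opposite ring position.

The step drawn here, read from left to right, is a four-electron ring opening of a 1-azetine.

What has to be known? How stretched is C3-C5 at the top of the path, do the neighbouring bonds shift with it, and what does the climb cost?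

Is there a genuine saddle point to examine at all? The calculation finds a single imaginary frequency of 626i cm-1. The reactant has a C3-C5 distance of 1.57 Å at the reactant end of the path, and the optimised transition state has a C3-C5 distance of 2.09 Å at the transition state.

Distance alone gives no measure of progress, and bond orders are needed as well. By bond order is meant the Wiberg bond order in the IAO basis, by charge the IAO charge, at B3LYP-D3(BJ)/def2-SVP. C3-C5 stands at 44% of its change in bond order at the transition state, with a bond order of 0.56 for C3-C5. What of the neighbouring bonds? The same structure has a bond order of 1.28 for C3-C4, a bond order of 1.25 for N1-C5 and a bond order of 1.60 for C4-N1.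

Does charge pile up on either end of the breaking bond? The reactant holds C3 with a charge of -0.29 e at the reactant end of the path and C5 with a charge of 0.01 e. The transition state holds C3 with a charge of -0.34 e at the transition state and C5 with a charge of 0.04 e.

Does anything interrupt the path between the two ends? Along the path the bonds change in one stage. And where does the saddle point lie between them? The transition state is central.

How high is the climb, then? Barriers are counted from the minimum at the reactant end of the path; unless something else is named they are given in electronic energy, in the gas phase, at PBE0-D3(BJ)/def2-TZVP//B3LYP-D3(BJ)/def2-SVP. The ring opening faces a barrier of 28.8 kcal/mol in electronic energy above the minimum at the reactant end of the path at PBE0-D3(BJ)/def2-TZVP//B3LYP-D3(BJ)/def2-SVP in the gas phase.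

Where does the step end? The open chain stands at a reaction energy in electronic energy between the minima at the two ends of the path at PBE0-D3(BJ)/def2-TZVP//B3LYP-D3(BJ)/def2-SVP in the gas phase that comes to -8.4 kcal/mol.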